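I start with what the forecaster could see. It saw the two structures, the bonds that change, the level and the medium. It saw no number of the calculation.

I take the same drawing. Partner A is `C[CH2:6][CH2:7]O`, which bears H6, C6, C7 and H7, and partner B is `[CH2:1]=[C:4](N)N`, which bears C1 and C4. H6 sits on C6. H7 sits on C7, the carbon that carries the hydroxyl group. C4 carries both amino groups, and C1 is the methylene end. C1-H6 forms and C4-H7 forms. H6-C6 breaks and H7-C7 breaks. C4-C1 drops to a single bond and C7-C6 rises to a double bond. Six atoms make the ring at the transition state: C1, C4, H7, C7, C6 and H6.

Now the forecaster's line of thought. The forecaster reasoned that two strong bonds to hydrogen must break with little help in return. It thought the amino groups and the hydroxyl group should lower the barrier only somewhat. The forecaster inferred a value for the barrier from those two points.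

Next, the lengths. The forecaster argued that both amino groups should push electron density onto C1. It reasoned that proton-like H6 should go to C1 and that hydride-like H7 should go to C4. It expected C1-H6 to be the tighter of the two forming bonds at the transition state. It expected C4-H7 to stay stretched further, and it guessed a length for each.

Then the position of the transition state. The forecaster judged that saturating C4-C1 should release about what making the enol from the alcohol should cost. It expected the overall step to be close to balanced. It concluded that the transition state should be central.

I leave the forecast here and go to the calculation. In the calculation, the path runs in one stage.

I look at the incoming hydrogens at the saddle point. The optimised geometry has C4-H7 at 1.47 Å at the transition state. The forecast of 1.55 Å for C4-H7 was 0.08 Å too long, which counts as a hit. The other incoming hydrogen comes next. The same structure has C1-H6 at 1.31 Å. The forecast of 1.35 Å for C1-H6 was 0.04 Å too long, which counts as a hit.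

I turn to the departing hydrogens. At the start of the path I have H7-C7 at 1.11 Å at the reactant end of the path and H6-C6 at 1.10 Å. The saddle point then holds H7-C7 at 1.29 Å at the transition state and H6-C6 at 1.49 Å.

I need one measure for the next question. Charges are IAO charges and bond orders are Wiberg bond orders in the IAO basis, at B3LYP-D3(BJ)/def2-SVP. Along the carbon frame the structure has a C7-C6 bond order of 1.27 at the transition state and a C4-C1 bond order of 1.25.

How far has each bond come? C1-H6 has made 60% of its change in bond order, and C4-H7 has made 40% of its change in bond order. On the departing side, H6-C6 has made 61% of its change in bond order, and H7-C7 has made 40% of its change in bond order. The four forming and breaking bonds have made 50% of their change in bond order on average, with a synchronicity of 0.86 at the transition state. The blind forecast that the transition state would be central holds: the transition state is central.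

Now the energies. Energies are given in electronic energy at ωB97M-V/def2-TZVP//B3LYP-D3(BJ)/def2-SVP in the gas phase, unless something else is named, and a barrier is counted from the separated molecules. I split the climb into its parts. The 59.1 kcal/mol of electronic energy to distort partner A, the 25.3 kcal/mol of electronic energy to distort partner B and the electronic interaction energy of -34.6 kcal/mol between them add up to the barrier of 49.8 kcal/mol in electronic energy above the separated molecules at B3LYP-D3(BJ)/def2-SVP in the gas phase.

One height stays to be named. The calculation arrives at a barrier of 60.7 kcal/mol in electronic energy above the separated molecules at ωB97M-V/def2-TZVP//B3LYP-D3(BJ)/def2-SVP in the gas phase. The blind forecast of 48.0 kcal/mol for the barrier in electronic energy above the separated molecules at ωB97M-V/def2-TZVP//B3LYP-D3(BJ)/def2-SVP in the gas phase was 12.7 kcal/mol too low.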